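Let me take this one from the drawing. I start with `[CH:1]1=[CH:7][CH:4](C2CCC2)[CH:9]=[CH:8]1`. It is a five-membered carbon ring with a four-membered carbon ring hanging from it. The atom that carries the cyclobutyl group is C4. C4 also carries H4. It is the only ring atom drawn with four single bonds. Its two ring neighbours are C7 and C9. Each of them is the end of a double bond as drawn. C1 and C8 close the ring between them.

Now the product, `[CH:1]1=[CH:8][CH2:9][C:4](C2CCC2)=[CH:7]1`. H4 has moved to the neighbouring atom. H4-C4 breaks. H4-C9 forms. C9 becomes the methylene position. The double bonds shift around the ring. C4-C7 rises to a double bond. C7-C1 drops to a single bond. C1-C8 rises to a double bond. C8-C9 drops to a single bond. The cyclobutyl group now stands on a doubly bonded carbon. It changes no bond of its own.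

What would one expect with no computer at hand? The forecaster reasoned that one and the same hydrogen leaves C4 and arrives at C9. It reasoned that the two events should therefore be coupled in a single transition state with the hydrogen bridging both carbons. The path was expected to have no intermediate and to run in one stage. Neither bond change was expected to lead the other. The forecaster judged the transfer to run between like ring ends, so the transition state should be central. The forecaster thought the cyclobutyl group a plain alkyl group that would take no part. A short transfer distance was expected, but the forecaster argued that the bond to H4 would have to stretch a good deal, and it guessed its barrier from that.

Now I walk the path. I need conventions for that. For energies: unless something else is named, an energy here is an electronic energy at B3LYP-D3(BJ)/def2-SVP in the gas phase, and a barrier is counted from the minimum at the reactant end of the path. For bonds: the bond orders are of Wiberg's kind, in the IAO basis.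

I stop on the way up and look at where H4 stands between its two carbons. 28% into the stretch of the path in which the bonds change, the electronic energy at B3LYP-D3(BJ)/def2-SVP in the gas phase stands at 17.7 kcal/mol above the minimum at the reactant end of the path; H4-C9 is 1.58 Å long (bond order 0.15), H4-C4 is 1.17 Å long (0.71).

Next I want the top. Where is it? The transition state lies at 50% of the stretch of the path in which the bonds change. On its position, the blind forecast that the transition state would be central holds: judged by how far the bond changes have come, the transition state is central. The height there comes out as a barrier of 24.3 kcal/mol in electronic energy above the minimum at the reactant end of the path at B3LYP-D3(BJ)/def2-SVP in the gas phase. A second energy on the same geometry yields a barrier of 24.6 kcal/mol in electronic energy above the minimum at the reactant end of the path at ωB97M-V/def2-TZVP//B3LYP-D3(BJ)/def2-SVP in the gas phase. As for the height, the blind forecast of 26.0 kcal/mol for the barrier in electronic energy above the minimum at the reactant end of the path at B3LYP-D3(BJ)/def2-SVP in the gas phase was 1.7 kcal/mol too high, which counts as a hit.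

Then I go over to the product side. I look at the same two distances again. 73% into the stretch of the path in which the bonds change, the electronic energy at B3LYP-D3(BJ)/def2-SVP in the gas phase stands at 17.2 kcal/mol above the minimum at the reactant end of the path; H4-C9 is 1.17 Å long (bond order 0.72), H4-C4 is 1.56 Å long (0.16).

How many stages does the profile have? The blind forecast that the path would run in one stage holds: the path runs in one stage.

One question is left, the sequence of the two bonds to H4. The calculation offers this on it: at the transition state, H4-C4 and H4-C9 are about equally far along. Concerning the sequence along the whole path, the blind forecast that the two bonds would change together along the path is left without a verdict here.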